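The problem as it is set: dihydrogen adds to an imine-bearing oxirane in the step `[H]/[N:9]=[CH:2]/[C:8]1(N)O[C:5]1(C)C.[H][H]>>C[CH:5](C)O/[C:8](N)=[CH:2]/[NH2:9]`. How high is the barrier, and how long are C5-Ha, N9-Hb, Ha-Hb and C5-C8 at the transition state? On the convention, what follows is electronic energy at B3LYP-D3/TZVP in the gas phase wherever nothing else is named, with each barrier counted from the separate reactants, each as the data set optimised it on its own. The energies are the RGD1 data set's own, at B3LYP-D3/TZVP; the set assigned the saddle point to this reaction with a trained classifier and reports no path followed from it at a DFT level; bond orders and charges are ours, at B3LYP-D3(BJ)/def2-SVP on the data set's geometries.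

What has to be known at the beginning? Which bonds change, and that can be read off the drawings. In the reactant `[H]/[N:9]=[CH:2]/[C:8]1(N)O[C:5]1(C)C` the three-membered ring holds C5, C8 and an oxygen atom; C5 carries two methyl groups, C8 carries an amino group and the imine carbon C2, and C2 is doubly bonded to N9. In the product `C[CH:5](C)O/[C:8](N)=[CH:2]/[NH2:9]` the ring is open. C5-C8 breaks and Ha-Hb breaks. C5-Ha forms and N9-Hb forms. N9-C2 drops to a single bond, and C8-C2 rises to a double bond. The oxygen atom is bonded to C5 and to C8 on both sides. The six atoms N9, C2, C8, C5, Ha and Hb close a ring at the saddle point.

What would one say about the height without a calculation? The forecaster reasoned that opening the small ring should help the step. It thought that the amino group and the oxygen on C8 would polarise the breaking carbon-carbon bond, and that the conjugated product should supply a driving force. Against this the forecaster argued that splitting dihydrogen along with a carbon-carbon bond would be costly, and that the small molecule would have to bridge the span between N9 and C5.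

How much driving force is there? The calculation gives a reaction energy of -36.4 kcal/mol in electronic energy at B3LYP-D3/TZVP in the gas phase (between the molecules of the two sides, each as the data set optimised it on its own). How high is the climb? The calculation gives a barrier of 55.3 kcal/mol in electronic energy at B3LYP-D3/TZVP in the gas phase (above the separate reactants, each as the data set optimised it on its own). On the height, the blind forecast of 40.0 kcal/mol for the barrier in electronic energy at B3LYP-D3/TZVP in the gas phase (above the separate reactants, each as the data set optimised it on its own) came out 15.3 kcal/mol too low. For the way back the calculation gives a reverse barrier of 91.7 kcal/mol in electronic energy at B3LYP-D3/TZVP in the gas phase (above the product as the data set optimised it on its own).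

Next, the geometry. The forecaster expected the bond between the two hydrogen atoms to be stretched yet partly intact. It reasoned that nitrogen should be the readier acceptor, so that the new bond to nitrogen would be the more developed of the two forming bonds. The saddle point of the calculation shows 1.54 Å for C5-Ha and 1.53 Å for N9-Hb and 0.97 Å for Ha-Hb and 1.99 Å for C5-C8 at the transition state. On the bond to nitrogen, the forecast of 1.38 Å for N9-Hb came out 0.15 Å too short, which counts as a hit. On the dihydrogen bond, the forecast of 1.02 Å for Ha-Hb came out 0.05 Å too long, which counts as a hit.

Distances alone do not say how far each bond has changed, and a yardstick is needed: charges are IAO charges and bond orders are Wiberg bond orders in the IAO basis, at B3LYP-D3(BJ)/def2-SVP on the data set's geometries. For the two forming bonds, the bond order of C5-Ha at the transition state, 0.41, and that of N9-Hb, 0.36, are about the same, and C5-Ha and N9-Hb are about equally far along at the transition state. For the two breaking bonds, the bond order of C5-C8 at the transition state, 0.27, is smaller than that of Ha-Hb, 0.50. In shares of change, C5-C8 has made 70% of its change in bond order at the transition state, and Ha-Hb has made 50% of its change in bond order. Where does the ring bond stand against the forming ones? C5-C8 is further along than C5-Ha at the transition state, and at the transition state, N9-Hb is less advanced than C5-C8. What of the whole? On average the four forming and breaking bonds stand at 51% of their change in bond order at the transition state, and this is a central transition state.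

The answer: a barrier of 55.3 kcal/mol in electronic energy at B3LYP-D3/TZVP in the gas phase (above the separate reactants, each as the data set optimised it on its own); C5-Ha at 1.54 Å and N9-Hb at 1.53 Å and Ha-Hb at 0.97 Å and C5-C8 at 1.99 Å at the transition state.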